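`C/[N+:2]([CH2-:8])=[CH:6]\C#N.FC(F)(F)C(F)(F)[CH:4]=[CH2:1]`

Two bonds to make, C6-C1 and C8-C4, and none to break outright, in `C/[N+:2]([CH2-:8])=[CH:6]\C#N.FC(F)(F)C(F)(F)[CH:4]=[CH2:1]>>C[N:2]1[CH2:8][C@@H:4](C(F)(F)C(F)(F)F)[CH2:1][C@H:6]1C#N`. As drawn, from left to right, this step is a 1,3-dipolar cycloaddition of an azomethine ylide to an alkene. Left side, the azomethine ylide: N2 stands at its centre, carries a methyl group and the formal positive charge, and is drawn with a single bond to C8 and a double bond to C6. C8 is a methylene end with the formal negative charge. C6 holds one hydrogen and a cyano group. Left side, the alkene: C1 is its methylene end, and C4 holds one hydrogen and the pentafluoroethyl group. The right side is one neutral molecule, built on a five-membered ring of one nitrogen and four carbons. C6-C1 is the new bond from the ylide carbon with the cyano group to the methylene end of the alkene. C8-C4 is the new bond from the methylene end of the ylide to the alkene carbon with the pentafluoroethyl group. C1-C4 drops to a single bond. In the product, N2 and C8 carry no formal charge, and N2 has three single bonds: to the methyl group, to C8 and to C6. C1 and C8 are ring methylene carbons. C4 and C6 are drawn as stereocentres, each with one hydrogen, and C1 stands between them in the ring, so the cyano and pentafluoroethyl groups sit on carbons one atom apart. One set of geometries, optimised at B3LYP-D3(BJ)/def2-SVP, serves both levels; by reaction energy is meant the difference between the separate, relaxed molecules of the two sides; the energies are electronic, in the gas phase. The reaction energy of this step is -60.9 kcal/mol at B3LYP-D3(BJ)/def2-SVP, -67.0 kcal/mol at ωB97M-V/def2-TZVP: a shift of -6.1 kcal/mol. Over 449 counted steps of this class, shifts run from -8.5 kcal/mol to -5.0 kcal/mol in eight cases of ten, with a median of -6.9 kcal/mol; among those counted, this step lies inside that span. For a further step of this class, take 6.9 kcal/mol off the value at B3LYP-D3(BJ)/def2-SVP, and the result estimates that step's reaction energy at ωB97M-V/def2-TZVP, usually to within 1.9 kcal/mol (how far that span reaches from its median); what the margin covers is the shift's spread among the counted steps, not the error of either level. This step by the rule: -60.9 kcal/mol less 6.9 kcal/mol comes to -67.8 kcal/mol; at ωB97M-V/def2-TZVP the calculation gives -67.0 kcal/mol; the difference, 0.8 kcal/mol, is inside the margin.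

How often such an estimate holds was counted on some computed cases of the class; for further cases it may hold less often.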